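`O=[C:3]=[C:4](Cl)Cl.CC[C:2]#[C:5]C(F)(F)F`

Two chlorine atoms sit on C4 of `O=[C:3]=[C:4](Cl)Cl`, and C3 carries the oxygen. The alkyne `CC[C:2]#[C:5]C(F)(F)F` has a trifluoromethyl group on C5 and an ethyl group on C2. Its counterpart `FC(F)[C:2]#[C:5]C(F)(F)F` has a difluoromethyl group on C2 and is otherwise identical. The varied group stands directly on C2, an atom that gains a bond, and C5, at the other end of the triple bond, carries the same group in both members. The reaction, `O=[C:3]=[C:4](Cl)Cl.CC[C:2]#[C:5]C(F)(F)F>>CC[C:2]1=[C:5](C(F)(F)F)[C:3](=O)[C:4]1(Cl)Cl`, joins C4 to C2 and C3 to C5: C4-C2 forms, C3-C5 forms, C4-C3 drops to a single bond, and C5-C2 is drawn triple in the alkyne and double in the product. The product `CCC1=C(C(F)(F)F)C(=O)C1(Cl)Cl` holds a four-membered ring, and `O=C1C(C(F)(F)F)=C(C(F)F)C1(Cl)Cl` holds one of the same size.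

Three questions are open. What does the exchange on C2 do to the barrier? Does it reach C4-C2, the new bond at the substituted atom, or C3-C5 at the other alkyne carbon? And where does each member's step end? What follows is electronic energy at ωB97M-V/def2-TZVP on geometries from B3LYP-D3(BJ)/def2-SVP in the gas phase, with each barrier counted from the complex of the two partners, wherever nothing else is named. Turning to the barrier, going from the difluoromethyl member to the ethyl member lowers the barrier in electronic energy above the complex of the two partners at ωB97M-V/def2-TZVP//B3LYP-D3(BJ)/def2-SVP in the gas phase by 7.1 kcal/mol, from 27.4 kcal/mol to 20.3 kcal/mol.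

The transition states come next, and the new bond at the exchanged atom is the one to ask about at the outset. How long is C4-C2 at each saddle point? The optimised structures give that length beside the length of C3-C5. C3-C5 at the transition state of the ethyl member, 1.87 Å, is shorter than C4-C2, 2.91 Å. For the second member, C3-C5 at the transition state of the difluoromethyl member, 1.85 Å, is shorter than C4-C2, 2.94 Å.

By bond order is meant the Wiberg bond order in the IAO basis, at B3LYP-D3(BJ)/def2-SVP. Which of the two new bonds has come further on that measure? At the transition state of the ethyl member, C3-C5 is further along than C4-C2, and at the transition state of the difluoromethyl member, C3-C5 is further along than C4-C2. Where does the saddle point lie on the path as a whole? The transition state is early in both members. Placed beside each other, the two members are about the same in the C4-C2 distance, the C3-C5 distance, the share of its change in bond order that C4-C2 has made and the share of its change in bond order that C3-C5 has made, all at the transition state.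

The last open question concerns the far end of the path, the ring with its carbon-carbon double bond. There, the reaction energy in electronic energy between the minima at the two ends of the path at ωB97M-V/def2-TZVP//B3LYP-D3(BJ)/def2-SVP in the gas phase for the difluoromethyl member, -51.7 kcal/mol, is higher than that for the ethyl member, -53.3 kcal/mol.

How far does the effect hang on the level of theory? The ethyl member has a barrier of 17.0 kcal/mol in electronic energy above the complex of the two partners at B3LYP-D3(BJ)/def2-SVP in the gas phase for the ethyl member. The difluoromethyl member has a barrier of 21.9 kcal/mol in electronic energy above the complex of the two partners at B3LYP-D3(BJ)/def2-SVP in the gas phase for the difluoromethyl member.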